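A: Here is the problem. Butanamide gives propane and isocyanic acid in one step: `CC[CH2:4][C:7](=O)[NH2:1]>>CC[CH3:4].O=[C:7]=[NH:1]`. How high is the barrier above the reactant, and what kind of transition state is it in terms of position? Give the answer in the following convention.
The data set of Grambow, Pattanaik and Green reports no path followed down from this saddle point; it checked that the motion of the imaginary mode fits the bonds that change. The saddle point and the energies at B97-D3/def2-mSVP are the set's: electronic energies with zero-point energy in the gas phase, each side as the set optimised it, the molecules of a side together as one complex. Ours, at B3LYP-D3(BJ)/def2-SVP on the set's geometries, are the bond orders (Wiberg, IAO basis), the IAO charges and any energy named at that level.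
B: Read the structures before anything else. Which bonds change?
A: In the reactant C4 is bonded to the carbonyl carbon C7, and C7 carries the amino nitrogen N1 with H1 on it. In the products the former H1 sits on C4, and C7 has kept its oxygen and N1. So N1-H1 breaks, C4-C7 breaks, and C4-H1 forms.
B: Which atoms make up the ring at the saddle point?
A: C4, C7, N1 and H1, a ring of four atoms.
B: Where does H1 sit between its two partners there, and how stretched is the carbon-carbon bond?
A: The optimised saddle point has 1.37 Å for C4-H1 and 1.34 Å for N1-H1 and 1.98 Å for C4-C7 at the transition state. For reference, the amide shows N1-H1 at 1.01 Å in the reactant and C4-C7 at 1.53 Å.
B: How far has each bond changed in bond order?
A: For the two breaking bonds: N1-H1 has made 59% of its change in bond order at the transition state, and C4-C7 has made 55% of its change in bond order. For the new bond: C4-H1 has made 36% of its change in bond order.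
B: And the hydrogen's two bonds against each other?
A: At the transition state, N1-H1 is further along than C4-H1.
B: What does the average say on position?
A: Computed over the set, on average the three forming and breaking bonds stand at 50% of their change in bond order at the transition state, and this is a central transition state.
B: Now the energies. How high is the climb?
A: The calculation finds a barrier of 72.8 kcal/mol above the reactant.
B: And the balance between the two sides?
A: It comes out as a 5.1 kcal/mol reaction energy.
B: The way back?
A: That direction has a reverse barrier of 67.6 kcal/mol above the products' complex.
Answer: a barrier of 72.8 kcal/mol above the reactant at B97-D3/def2-mSVP; a central transition state.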